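`C1CO[B:2]([CH2:7][CH:5]=[CH2:6])O1.C1COC([CH:3]=[O:9])O1`

Three bonds have to change in this step: C6-C3 and B2-O9 have to be made, and C7-B2 has to be broken, in the reaction `C1CO[B:2]([CH2:7][CH:5]=[CH2:6])O1.C1COC([CH:3]=[O:9])O1>>C1COC([C@@H:3]([CH2:6][CH:5]=[CH2:7])[O:9][B:2]2OCCO2)O1`. The step drawn here, read from left to right, is an allylboration of an aldehyde. The boron partner `[CH2:6]=[CH:5][CH2:7][B:2]1OCCO1` is a cyclic boronate ester: B2 stands in a five-membered ring with two oxygens and two carbons, and its one substituent outside that ring is an allyl group, attached through the methylene carbon C7. Within the allyl group, C5 is the central carbon, and C6 is the terminal methylene carbon, double-bonded to C5. The second molecule, `[O:9]=[CH:3]C1OCCO1`, is an aldehyde: its carbonyl carbon C3 is double-bonded to O9 and carries one hydrogen and a dioxolane ring, attached through the ring carbon that lies between the two ring oxygens. The product `[CH2:7]=[CH:5][CH2:6][C@@H:3]([O:9][B:2]1OCCO1)C1OCCO1` is one molecule, a borate ester. C6-C3 forms between the allyl terminus that held no boron and the carbonyl carbon, and O9-C3 drops to a single bond. B2-O9 forms, and C7-B2 breaks, which leaves O9 as the bridge between C3 and B2 and gives B2 three oxygens. In the allyl unit, C6-C5 drops to a single bond and C5-C7 rises to a double bond, with C7 now the terminal methylene carbon. On the product side, C3 is drawn as a stereocentre of defined configuration. The class is one in which two molecules become one; both reaction energies are differences between the separate, relaxed molecules of the two sides, product side less reactant side; energies, geometries and harmonic frequencies alike come from B3LYP-D3(BJ)/def2-SVP, gas phase. The correction of this step is +4.1 kcal/mol: its reaction energy is -50.6 kcal/mol in electronic energy and -46.5 kcal/mol with zero-point energy. Every vibration keeps some energy even at absolute zero, its zero-point energy; where two molecules join, part of their translation and rotation turns into new vibrations, which add to the product side's zero-point energy. Leaving the class aside and counting all 22,029 computed steps in which two molecules become one, none larger than 28 non-hydrogen atoms, +4.5 kcal/mol is the median correction, and from +3.4 kcal/mol to +5.6 kcal/mol lie four in five; for a similar step of a class not counted here: add 4.5 kcal/mol to its electronic reaction energy; margin 1.1 kcal/mol. That margin comes from the classes counted, most of them cycloadditions, and holds less often outside them. Within the class, over 98 counted steps, the correction has its median at +4.0 kcal/mol; +3.3 kcal/mol to +4.6 kcal/mol holds four of five; this step lies inside that range. The class's rule gives a further step's reaction energy with zero-point energy as its electronic reaction energy plus 4.0 kcal/mol, give or take 0.7 kcal/mol, as far as that range reaches from the median; a margin here is on the correction alone, not on the reaction energy's own accuracy. On this step the coarser rule gives -46.1 kcal/mol against -46.5 kcal/mol computed: 0.4 kcal/mol apart, inside the coarser rule's margin of 1.1 kcal/mol. By the class's median, -50.6 kcal/mol plus 4.0 kcal/mol, the estimate for this step is -46.6 kcal/mol: a gap of 0.1 kcal/mol to the computed -46.5 kcal/mol, inside the class's margin of 0.7 kcal/mol; here the class's rule comes nearer.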